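`COC(OC)[C:5]1=[C:4](C)[C@H:9]2CC[C@@H:1]1[C:6]2=[O:2]>>COC(OC)[C:5]1=[CH:1]CC[CH:9]=[C:4]1C.[C-:6]#[O+:2]`

`CC(=O)[C:5]1=[C:4](C)[C@@H:9]2CC[C@H:1]1[C:6]2=[O:2]>>CC(=O)[C:5]1=[CH:1]CC[CH:9]=[C:4]1C.[C-:6]#[O+:2]`

Taken from left to right as drawn, the one reaction is a cheletropic loss of carbon monoxide from a cyclic ketone to a diene and so is the other.

The dimethoxymethyl member and the acetyl member share one skeleton and one set of bond changes. On the left-hand side of each stands a single bicyclic ketone: a six-membered carbon ring runs through C1, C5, C4 and C9, and the carbonyl carbon C6 spans that ring, bonded to both C1 and C9, with O2 double-bonded to it. On the right-hand side of each stand two molecules: carbon monoxide, made up of C6 and O2, and a six-membered ring with two carbon-carbon double bonds. C9-C6 and C1-C6 are gone. C5-C1 rises to a double bond, and so does C9-C4, while C4-C5, the double bond of the left-hand side, drops to a single bond. C6-O2 is a triple bond on the right-hand side. The one group that is changed stands on C5, on both sides of each reaction: dimethoxymethyl in the dimethoxymethyl member, acetyl in the acetyl member. C5 is itself an atom whose bonds change. C1-C6, one of the two bonds that break, starts at a neighbour of C5, and C9-C6 lies one atom further off, past C4.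

Only the level changes; the reaction energies stay electronic and in the gas phase; two reaction energies within 1.0 kcal/mol of each other are too close to call; otherwise the more negative one is named as the lower; the structures of reactants and products were optimised once, at B3LYP-D3(BJ)/def2-SVP, and both levels use them; one definition serves both members: right-hand side less left-hand side, taken between the separate, relaxed molecules of the two sides.

At M06-2X/def2-TZVP the dimethoxymethyl member shows a reaction energy of 6.5 kcal/mol, the acetyl member one of 7.7 kcal/mol: the dimethoxymethyl member is lower in reaction energy by 1.2 kcal/mol.

At ωB97M-V/def2-TZVP, 9.4 kcal/mol is computed as the reaction energy of the dimethoxymethyl member, 10.4 kcal/mol as that of the acetyl member; the two differ by 1.0 kcal/mol: too close to call.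

Subtracting the dimethoxymethyl member's reaction energy from the acetyl member's gives the energy of a formal exchange: the acetyl member's reaction forwards, the dimethoxymethyl member's backwards.

From M06-2X/def2-TZVP to ωB97M-V/def2-TZVP, +2.9 kcal/mol is the shift of the dimethoxymethyl member's reaction energy and +2.7 kcal/mol that of the acetyl member's: the difference goes from +1.2 kcal/mol to +1.0 kcal/mol, a change of 0.2 kcal/mol.

The count for this class covers 320 pairs built from 264 reactions: the median shift of a reaction energy is 1.8 kcal/mol in size, the median change of a difference 0.3 kcal/mol; eight in ten differences change by 0.5 kcal/mol or less; for the 173 pairs that can be ranked at M06-2X/def2-TZVP, the ranking at ωB97M-V/def2-TZVP is the same in 154, reversed in none and too close to call in 19; this pair is part of that count.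

In the case of one more pair from this class, no correction is applied: the difference at M06-2X/def2-TZVP is taken over at ωB97M-V/def2-TZVP, and eight times out of ten that misses by 0.5 kcal/mol or less; of the 173 ranked pairs the ranking survives in 154; the 0.3 kcal/mol of a difference compares with 1.8 kcal/mol for a reaction energy on its own: at least double; whether either level is right in itself, these counts do not say.

For this pair the rule is off by 0.2 kcal/mol, a miss within the 0.5 kcal/mol that covers eight pairs in ten; the dimethoxymethyl member lies lower at M06-2X/def2-TZVP, while at ωB97M-V/def2-TZVP no lower member can be named.

How often such an estimate holds was counted on some computed cases of the class; for further cases it may hold less often.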